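Trust nothing that cannot be read off the structures, and start at the reactant end of the path, with the drawing alone: `C/[CH:5]=[CH:8]/[CH2:1][CH2:3]/[CH:6]=[CH:9]/c1ccccc1Cl>>C[C@H:5]([CH:8]=[CH2:1])[C@H:9](c1ccccc1Cl)[CH:6]=[CH2:3]`. On the left stands an open chain. C5 carries the methyl group and is double-bonded to C8; C8 is joined to C1, C1 to C3 and C3 to C6; C6 is double-bonded to C9, and C9 bears the ortho-chlorophenyl group. Both double bonds are drawn trans. On the right, C5 and C9 are joined, and these two carbons are stereocentres: C5 keeps its methyl group, C9 keeps its aryl group. C1 and C3 have parted, and each has become the methylene end of a vinyl group, C1 double-bonded to C8 and C3 double-bonded to C6. Read from the drawing, C5-C9 forms and C1-C3 breaks; C8-C1 and C3-C6 are drawn double on the right, C5-C8 and C6-C9 single.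

The step drawn here, read from left to right, is a Cope rearrangement.

A name carries no numbers, and each number has to come from the calculation. Two conventions stand behind every figure below. Energies are given in electronic energy at B3LYP-D3(BJ)/def2-SVP in the gas phase and a barrier is counted from the minimum at the reactant end of the path, unless something else is named. The bond orders are of Wiberg's kind, in the IAO basis.

Begin with the pair that must meet and the pair that must part. C5 and C9 stand apart on the left, while C1 and C3 are bonded. What do these two contacts measure near the start of the stretch? Once 4% of the stretch of the path in which the bonds change lies behind, the electronic energy at B3LYP-D3(BJ)/def2-SVP in the gas phase has come to 12.0 kcal/mol above the minimum at the reactant end of the path; C5-C9 measures 2.54 Å (bond order 0.06), C1-C3 measures 1.67 Å (0.90).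

Now the saddle point itself. Where does the transition state lie? The transition state is reached at 51% of the stretch of the path in which the bonds change. And how far have C5-C9 and C1-C3 changed in bond order there? The two forming and breaking bonds have made 54% of their change in bond order at the transition state, on average: by that measure (under 40% early, over 60% late) it is central; where it lies on the way, in per cent of the stretch, is another measure.

C5, C8, C1, C3, C6 and C9 are the reacting atoms: at the transition state they form a ring of six atoms, in the shape called chair. How high does that saddle point stand? The climb comes out as a barrier of 33.8 kcal/mol in electronic energy above the minimum at the reactant end of the path at B3LYP-D3(BJ)/def2-SVP in the gas phase. Beside it stands a barrier of 39.1 kcal/mol in electronic energy above the minimum at the reactant end of the path at ωB97M-V/def2-TZVP//B3LYP-D3(BJ)/def2-SVP in the gas phase. The path runs in one stage.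

A sceptic turns back to the same two contacts on the far side of the saddle point. What do C5-C9 and C1-C3 measure there? Once 75% of the stretch of the path in which the bonds change lies behind, the electronic energy at B3LYP-D3(BJ)/def2-SVP in the gas phase has come to 27.4 kcal/mol above the minimum at the reactant end of the path; C5-C9 measures 1.89 Å (bond order 0.72), C1-C3 measures 2.50 Å (0.11). The point at 75% of that stretch is not the path's end: its energy stands 19.2 kcal/mol above the minimum at the product end of the path. The step carries a reaction energy of 8.2 kcal/mol in electronic energy between the minima at the two ends of the path at B3LYP-D3(BJ)/def2-SVP in the gas phase.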